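Question: how does the open chain `C=C=N/C(O)=C/C` close to the ring compound `C=C1N=C(O)C1C`, where on the path does the transition state lie, and how high is the barrier?

Start with what the drawn structures show. In the labelled reactant `C=[C:4]=[N:7]/[C:5](O)=[CH:6]/C` the four reacting atoms form a chain that runs from C6 through C5 and N7 to C4. C6 bears a methyl group and one hydrogen. C5 bears a hydroxy group. N7 links C5 to C4, and C4 is the middle carbon of a cumulated unit that ends in a methylene group. In the product `C=[C:4]1[N:7]=[C:5](O)[CH:6]1C` the two chain ends are joined, so the reacting atoms make a ring of four. C6-C4 forms as the one new bond. C5-C6 drops to a single bond. C5-N7 rises to a double bond. N7-C4 drops to a single bond. The methylene group stays doubly bonded to C4 and now stands outside the ring.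

What would one expect from these structures alone? The forecaster reasoned that C4 should accept an attacking carbon with little reorganization. It reasoned that C6 should be the nucleophilic end, with the hydroxy group on C5 and the methyl group on C6 expected to push electrons toward it. The forecaster thought that nitrogen could take up the charge that builds. To the forecaster this polar help should make the closure cheaper than that of a plain hydrocarbon chain. The forecaster held that building the small ring and giving up the conjugation of the chain would cost energy, so that the product should lie above the reactant. From that it inferred that the transition state should be late. The forecaster expected the new bond and the shift of the double bonds to go in a single motion, with no hidden intermediate.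

Now follow the path from the reactant end. Two conventions are needed: what follows is electronic energy at B3LYP-D3(BJ)/def2-SVP in the gas phase wherever nothing else is named, with each barrier counted from the minimum at the reactant end of the path, and by bond order is meant the Wiberg bond order in the IAO basis. The thing to watch is the distance between the two chain ends. According to the calculation, 3% into the stretch of the path in which the bonds change, the electronic energy at B3LYP-D3(BJ)/def2-SVP in the gas phase stands at 21.9 kcal/mol above the minimum at the reactant end of the path; C6-C4 is 2.42 Å long (bond order 0.14). Next look at the same pair of atoms at the top of the profile, where 39% into that stretch the energy stands at 31.6 kcal/mol; C6-C4 is 2.14 Å long (bond order 0.46). The location of the saddle is then settled: the transition state lies at 39% of the stretch of the path in which the bonds change. On its position, the blind forecast that the transition state would be late does not hold: judged by how far the bond changes have come, the transition state is central. On the course of the bond changes, the forecast that the path would run in one stage holds: along the path the bonds change in one stage.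

How high is the climb? The calculation gives a 31.6 kcal/mol barrier in electronic energy above the minimum at the reactant end of the path at B3LYP-D3(BJ)/def2-SVP in the gas phase. On the same geometries the second method gives a 29.8 kcal/mol barrier in electronic energy above the minimum at the reactant end of the path at ωB97M-V/def2-TZVP//B3LYP-D3(BJ)/def2-SVP in the gas phase. As for the estimate, the blind forecast of 28.0 kcal/mol for the barrier in electronic energy above the minimum at the reactant end of the path at B3LYP-D3(BJ)/def2-SVP in the gas phase came out 3.6 kcal/mol too low.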